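Take the reaction as drawn, and start with the groups that sit on the reacting atoms: `CC(C)[C:9]#[N+:3][O-:4].CO/[CH:8]=[CH:2]/C>>CO[C@H:8]1[C:9](C(C)C)=[N:3][O:4][C@@H:2]1C`. As drawn, from left to right, this step is a 1,3-dipolar cycloaddition of a nitrile oxide to an alkene.

What do you see in the nitrile oxide? An isopropyl group sits on C9, attached through its central carbon, the one that carries two methyl groups. Beside that group, C9 has only its triple bond to N3. N3 bears a formal positive charge and is joined to O4, which bears a formal negative charge. You therefore have a chain of three atoms, C9, N3 and O4, with the isopropyl group at its carbon end.

And the alkene? Its double bond joins C8 and C2, and each of these carbons bears one hydrogen and one group. On C8 that group is a methoxy group, attached through its oxygen; on C2 it is a methyl group. As drawn, the two groups stand trans across the double bond.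

The two ends of that double bond differ, so which end goes where? The labels tell you: C9 pairs with C8, and O4 pairs with C2. Two bonds form, C9-C8 and O4-C2. C9-N3 drops to a double bond, and C8-C2 drops to a single bond.

What is new in the product? A five-membered ring holds C8, C9, N3, O4 and C2, with no formal charge on N3 or O4. It has two stereocentres, C8 with its methoxy group and C2 with its methyl group.

The geometries come from B3LYP-D3(BJ)/def2-SVP; the barriers, electronic energies in the gas phase, count from the separated molecules. The barrier of this step: 11.4 kcal/mol at B3LYP-D3(BJ)/def2-SVP; 15.1 kcal/mol at B3LYP-D3(BJ)/def2-TZVP; the move, +3.7 kcal/mol. Among the 1,453 steps of its class computed alike the median move is +2.9 kcal/mol; between +2.1 kcal/mol and +4.0 kcal/mol lie eight of ten: this step lies inside that span. What to allow for on a next step of this class computed alike: 1.1 kcal/mol around the barrier at B3LYP-D3(BJ)/def2-SVP with the class's median added, as in eight of ten or more of these steps. Tried on this step: 14.3 kcal/mol expected, 15.1 kcal/mol found at B3LYP-D3(BJ)/def2-TZVP: off by 0.8 kcal/mol, inside the allowance.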